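The step as drawn is `CC(=O)[C:3]#[N+:5][O-:8].C1C[C:1](=[O:2])C1>>CC(=O)[C:3]1=[N:5][O:8][C:1]2(CCC2)[O:2]1`. As drawn, from left to right, this step is a 1,3-dipolar cycloaddition of a nitrile oxide to a carbonyl group.

In `CC(=O)[C:3]#[N+:5][O-:8]`, C3 bears an acetyl group, whose carbonyl carbon is bonded directly to it. C3 is joined by a triple bond to N5, which carries the formal positive charge, and N5 is bonded to O8, which carries the formal negative charge. In `[O:2]=[C:1]1CCC1`, the carbonyl carbon C1 is a member of a four-membered ring and is bonded to two methylene groups of that ring, and its double bond runs to O2. The new bond C3-O2 joins the carbon end of the nitrile oxide to the carbonyl oxygen, and the new bond O8-C1 joins the oxygen end to the carbonyl carbon. O2-C1 drops to a single bond. C3-N5 is drawn as a double bond in `CC(=O)[C:3]1=[N:5][O:8][C:1]2(CCC2)[O:2]1`, which carries no formal charges. That product has a five-membered ring of C3, N5, O8, C1 and O2, and C1, now bearing both O2 and O8, is the spiro atom it shares with the four-membered ring.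

Nothing was optimised in a solvent model: the gas-phase geometries are kept, and the energy in such a model is computed on them as they are; a barrier is counted from the separated molecules; all barriers rest on electronic energies from B3LYP-D3(BJ)/def2-SVP. This step's barrier is 9.8 kcal/mol in the gas phase and 11.9 kcal/mol in a conductor-like polarizable continuum model of toluene: the change of medium shifts the barrier by +2.1 kcal/mol. Among the steps counted for the class, 72 in all, this change of medium moves the barrier by +1.5 kcal/mol in the median; +1.2 kcal/mol to +1.9 kcal/mol covers eight of ten steps; this step is one of the counted; it lies above that span. For a further step that belongs to this class, its barrier in the gas phase plus 1.5 kcal/mol stands for the one in the conductor-like model of toluene, plus or minus 0.4 kcal/mol, the span's greatest distance from the median; the margin is on the shift alone, not on how true the continuum model is. This step's barrier by the rule is 9.8 kcal/mol plus 1.5 kcal/mol, which is 11.3 kcal/mol, and the calculation in the conductor-like model of toluene has 11.9 kcal/mol, a distance of 0.6 kcal/mol, outside the margin; without the 1.5 kcal/mol of the rule the gap is 2.1 kcal/mol.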